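Reaction `C[C:3]#[CH:5].Fc1ccccc1[S:6][OH:2]>>C[C:3](=[CH2:5])[S@:6](c1ccccc1F)=[O:2]` demands two new bonds and the loss of one: C3-S6 forms between the inner alkyne carbon and the sulfur, C5-H2 forms at the terminal alkyne carbon, and O2-H2 breaks, with H2 passing from oxygen to carbon. One reactant is propyne, a terminal alkyne. Its triple bond joins C3 and C5; C3 carries a methyl group and C5 carries one hydrogen. The other reactant is a sulfenic acid. Its sulfur S6 is bound to O2, which carries H2, and to a benzene ring. That ring has a fluorine on the carbon adjacent to the ring carbon bound to S6. The two reactants end up as one molecule. C3 and C5 are now joined by a double bond; C3 bears S6 beside its methyl group, and C5 is a methylene end with two hydrogens, one of them the former H2. S6 now bears O2 as a doubly bonded oxygen with no hydrogen, and the sulfur is drawn as a stereocentre of defined configuration.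

A card (the numbers of one class's reactions, counted together) of this reaction's class rests on 37 reactions that we have computed ourselves; each is, as drawn, a syn addition of a sulfenic acid to an alkyne over five centres, giving the vinyl sulfoxide; these reactions all pair ethyne with a sulfenic acid, or a terminal alkyne with methanesulfenic acid or another sulfenic acid; their size: 10 to 16 non-hydrogen atoms in all. The card's reactions differ from one another in the group on the triple bond and the group on the sulfur of a sulfenic acid. The setting: electronic energy, ωB97M-V/def2-TZVP//B3LYP-D3(BJ)/def2-SVP, the gas phase; a barrier is measured from the separated molecules. The card's barriers: median 13.1 kcal/mol; eight in ten from 11.6 kcal/mol to 16.1 kcal/mol. Estimating each member by the median of all the others gives a mean absolute error of 1.6 kcal/mol, and 73% of the members come out within two kcal/mol. Estimated from the other members alone, this reaction's barrier is 13.1 kcal/mol. 13.1 kcal/mol is the barrier from this reaction's own calculation. Among the card's barriers this one lies inside the span that holds eight of ten. Estimate and calculation agree to the tenth, where the card's mean error is 1.6 kcal/mol. At the saddle point, C5-H2: between 1.38 Å and 1.49 Å in eight of ten of the card's reactions, 1.44 Å by the card's estimate, 1.39 Å in the calculation; C3-S6: between 2.36 Å and 2.46 Å in eight of ten of the card's reactions, 2.39 Å by the card's estimate, 2.45 Å in the calculation; O2-H2: between 1.13 Å and 1.21 Å in eight of ten of the card's reactions, 1.17 Å by the card's estimate, 1.21 Å in the calculation.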